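`CC[C:9](=[CH2:8])[CH:2]=[O:6].C1C[CH:1]=[CH:4]O1>>CC[C:9]1=[CH:2][O:6][C@H:4]2OCC[C@H:1]2[CH2:8]1`

`F[C:9](=[CH2:8])[CH:2]=[O:6].C1C[CH:1]=[CH:4]O1>>F[C:9]1=[CH:2][O:6][C@@H:4]2OCC[C@@H:1]2[CH2:8]1`

As drawn, from left to right, either reaction is a hetero-Diels-Alder reaction of a heterodiene with an alkene.

Both reactions share one alkene and one heterodiene skeleton. The alkene is dihydrofuran, a cyclic enol ether: a five-membered ring with the double bond C1-C4, where C4 carries the ring oxygen and C1 a ring methylene. The heterodiene is an unsaturated aldehyde, the chain C8, C9, C2, O6, with a terminal methylene at C8 and the aldehyde oxygen at O6. In the ethyl member and the fluoro member alike, two bonds form: C8-C1 forms between the methylene end and C1, and O6-C4 forms between the aldehyde oxygen and C4. No bond breaks. C8-C9 drops to a single bond, C2-O6 drops to a single bond, C1-C4 drops to a single bond, and C9-C2 rises to a double bond. The one change lies on C9: the ethyl member has an ethyl group there, the fluoro member a fluorine atom. C9 is an inner carbon of the heterodiene; it takes on no new bond partner and stands next to C8, an end of the new bond C8-C1. Each product is a fused bicycle: a new six-membered ring of C8, C9, C2, O6, C4 and C1 shares C1-C4 with the five-membered ring of the alkene. In each product, C4 carries two oxygens, and the ethyl group or the fluorine atom stays on C9.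

Both media use one set of geometries, optimised in the gas phase; all barriers here are electronic energies from one level, B3LYP-D3(BJ)/def2-SVP; the two barriers have the same kind of zero: the separated molecules; at 1.0 kcal/mol or less a gap counts as too close to call.

For the ethyl member the barrier in the gas phase is 13.8 kcal/mol, for the fluoro member it is 11.0 kcal/mol: the fluoro member has the lower barrier, by 2.8 kcal/mol.

The ethyl member comes to a barrier of 13.5 kcal/mol in a conductor-like polarizable continuum model of toluene, the fluoro member to one of 10.3 kcal/mol, a gap of 3.2 kcal/mol with the fluoro member as the lower.

Going from the gas phase to the conductor-like model of toluene, the barrier of the ethyl member moves by -0.3 kcal/mol, that of the fluoro member by -0.7 kcal/mol; with its sign, as the fluoro member's barrier less the ethyl member's, the gap reads -2.8 kcal/mol and then -3.2 kcal/mol: a move of 0.4 kcal/mol.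

Among 110 counted pairs that 138 reactions of the class form, a single barrier moves by a median of 0.5 kcal/mol, the gap of a pair by a median of 0.2 kcal/mol, signs left aside; eight of ten gaps stay within 0.6 kcal/mol; 65 of the pairs have a gap that is called in the gas phase: in the conductor-like model of toluene the order is kept in 63 of these, turned round in none and too close to call in 2; this pair is among those counted.

With a further pair of the class in view, the gap in the conductor-like model of toluene is estimated as the gap in the gas phase, plus or minus 0.6 kcal/mol in eight cases of ten; the barriers themselves move at least twice as far: 0.5 kcal/mol in the median against 0.2 kcal/mol; these numbers leave aside how near the continuum model comes to the truth.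

This pair's own move of the gap, 0.4 kcal/mol, lies within the 0.6 kcal/mol that covers eight cases of ten; the fluoro member has the lower barrier in the gas phase and in the conductor-like model of toluene alike: the order holds.

How often such an estimate holds was counted on some computed cases of the class; for further cases it may hold less often.

The gas-phase barriers are better taken from ωB97M-V/def2-TZVP, which on the same geometries gives 21.2 kcal/mol for the ethyl member and 19.2 kcal/mol for the fluoro member.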